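How high is the barrier that the fluorinated ring at the end of this chain has to cross? Here is the molecule, and it is worth reading from the far end inward: `C(=C\C[NH:8][CH:6]1[CH2:3][CH2:1][C:7]([F:4])([F:5])[CH2:2][CH2:9]1)/CN(C[C@H]1Cc2ccccc2CN1)[C@H]1CCCc2cccnc21`. The neural network potential OrbMol v2 gave both energies and geometries.

Start with the rest of the structure. A tertiary amine nitrogen carries three groups. A methylene links it to a tetrahydroisoquinoline, at the ring carbon beside that ring's own nitrogen. A ring carbon beside the pyridine ring of a tetrahydroquinoline joins it directly. The third group is a chain of methylene, carbon-carbon double bond and methylene, and this chain ends at N8, a secondary amine with its own hydrogen. N8 is bonded to C6, and C6 belongs to the ring C7-C2-C9-C6-C3-C1, the part that moves. C3 and C9 sit on either side of C6. C1 and C2 sit on either side of C7, directly across the ring from C6. C7 carries F4 and F5, and the other four ring carbons are plain methylene groups. The marked stereocentres all lie in the other ring systems, at the opposite end of the chain.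

What happens here is a cyclohexane ring passing out of its chair.

A line drawing leaves the fold of this ring open, and that gives us some questions. Which chair does the path set out from, and where do F4, F5 and N8 stand in it? What shape does the ring reach at the end of the step? How far does the ring pucker along the way? Where does the end lie in energy against the start?

The chair is the one in which F5 on C7 is equatorial, F4 on C7 is axial and N8 on C6 is equatorial. The path starts from this chair, which need not be the lower one. From the chair the ring goes over to a twist-boat.

The inverted chair lies beyond this step and was not calculated.

The ring's puckering amplitude moves from 0.56 Å through 0.59 Å at the transition state to 0.74 Å.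

The measure is gas-phase electronic energy, from the first minimum, unless said otherwise.

The step from the chair to the twist-boat costs a barrier of 9.0 kcal/mol in electronic energy.

The barrier rests on one starting conformer.

The end lies 5.3 kcal/mol above the start in electronic energy. That leaves 3.7 kcal/mol in electronic energy for the reverse step.

The potential mimics ωB97M-V/def2-TZVPD.

Adding thermal terms to these energies gives 9.7 kcal/mol as the free energy of activation at 298 K (Grimme's treatment of low modes), and in free energy at 298 K the end lies at 5.0 kcal/mol against the start.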